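Every bond of this molecule stays in place through the step, and the form at the end is drawn as the form at the start. The molecule is `c1cccc(S(=O)(=O)Cc2c(n3[c:7]([n:8]2)[c:9]([cH:6]c(c3)Cl)-[c:2]2[c:4](cc(c[cH:10]2)F)[F:1])[N+]([O-])=O)c1`. A five-membered and a six-membered ring share a fused edge, and the five-membered ring carries a nitro group and a phenylsulfonylmethyl group, while the six-membered ring carries a chlorine. The moving part is C9-C2. The motion is a turn around the bond that joins two aromatic rings, through the plane. Around C9-C2, C7 belongs to a fused ring, C6 bears a hydrogen, C4 bears a fluorine and C10 bears a hydrogen. N8 stands next to C7 in the five-membered ring, and the second fluorine of the phenyl ring lies opposite C2. Both geometries and energies rest on the neural network potential OrbMol v2.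

The forecast, made from the drawing alone, took the passage with H10 pointing toward N8 and F1 pressing against H6 as the kinder of the two flat arrangements. The forecaster reasoned that the H10 edge met no opposing hydrogen and that the five-membered ring splayed N8 away, leaving a roomy and mildly attractive contact between that hydrogen and the lone pair of the nitrogen. Only the side where fluorine met hydrogen seemed truly crowded, and the forecaster judged fluorine small and its contact partly favourable in electrostatic terms. Regained conjugation between the rings in the flat form was expected to offset some of the strain, which led to a barrier estimated a little above that of an unsubstituted biaryl on the crowded side but reduced by the open nitrogen side. The remote chlorine, nitro and sulfonyl groups were thought to matter little, beyond making the bicycle electron-poor and polarising H6 slightly toward fluorine. For the start, the forecaster looked for a twist between the ring planes smaller than in a usual fluorine-bearing biaryl, as one flank seemed almost free.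

At the saddle point C7 faces C10 and C6 faces C4. The angle between the two ring planes is about 45° before the turn, 2° in the transition structure and about 40° after the turn. The potential was fitted to ωB97M-V with def2-TZVPD. At the transition state the torsion C7-C9-C2-C4 comes to -177°. On the edge where C7 faces C10, the closest contact at the transition state is N8···H10 at 2.06 Å. At the saddle point, where C6 meets C4, H6···F1 is down to 1.99 Å. The angle C7-C9-C2 goes from 119° before the turn to 121° at the saddle point and to 119° after the turn. C9-C2 moves from 1.48 Å through 1.49 Å in the transition state to 1.48 Å. The measure is gas-phase electronic energy, from the starting form. The turn takes a barrier of 3.6 kcal/mol. The path was traced from one starting conformer. The end lies at 0.0 kcal/mol against the start, which counts as level. The passage with C7 facing C4 was not computed. Set against the calculation, the guess of 2.4 kcal/mol for the barrier proved 1.2 kcal/mol too low. For the twist at the start the guess came to 38°, about 7° too narrow.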